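The forecaster could see the structures, the bonds that change, the level and the medium, and it could see no number of the calculation. The step as drawn is `C[Se:8]c1ccc(C#N)cc1.C[C@:1]1(C(F)(F)F)[O:2][O:7]1>>C[Se@:8](c1ccc(C#N)cc1)=[O:2].C[C:1](C(F)(F)F)=[O:7]`. As drawn, from left to right, this step is an oxidation of a selenide to the selenoxide by a dioxirane. Partner A is `C[Se:8]c1ccc(C#N)cc1`, which bears Se8, and partner B is `C[C:1]1(C(F)(F)F)[O:2][O:7]1`, which bears C1, O2 and O7. Partner A carries selenium between a methyl group and an aryl ring, and that ring has a cyano group para to selenium. Partner B is a three-membered ring with two oxygen atoms and one carbon, and that carbon bears a methyl group and a trifluoromethyl group. Se8-O2 forms, O2-O7 and O2-C1 break, and O7-C1 rises to a double bond. The product `C[Se@@:8](=[O:2])c1ccc(C#N)cc1` has O2 on selenium, and the product `C[C:1](=[O:7])C(F)(F)F` keeps C1 and O7.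

The forecaster reasoned that the selenium lone pair would attack O2 along the axis of the weak peroxide bond. It reasoned that the trifluoromethyl group would make the ring strongly electrophilic. It thought selenium should act as a soft nucleophile despite some pull from the para cyano group. The forecaster concluded that trading the peroxide bond and the ring for a strong carbon-oxygen double bond and a strong selenium-oxygen bond should make the step strongly exothermic. For so exothermic a step the forecaster expected an early transition state. The selenium-oxygen distance should still be long at that point and well above its final value. The forecaster expected O2-C1 to be only modestly stretched from its ring value, and it reasoned that the cleavage would come mainly behind the barrier. The forecaster concluded that the activated ring and the soft selenium centre should give a fast step.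

Energies are given in electronic energy with zero-point energy at ωB97M-V/def2-TZVP//B3LYP-D3(BJ)/def2-SVP in the gas phase and a barrier is counted from the separated molecules, unless something else is named. The bond orders are of Wiberg's kind, in the IAO basis and the charges are IAO charges, at B3LYP-D3(BJ)/def2-SVP.

The separated partners come first, and the calculation places the HOMO of partner A at -6.1 eV at B3LYP-D3(BJ)/def2-SVP and the LUMO of partner B at -1.4 eV at B3LYP-D3(BJ)/def2-SVP. Of the two orbital pairings between the partners, the gap from the HOMO of partner B to the LUMO of partner A at B3LYP-D3(BJ)/def2-SVP, 6.6 eV, is larger than the gap from the HOMO of partner A to the LUMO of partner B at B3LYP-D3(BJ)/def2-SVP, 4.7 eV.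

How far apart are Se8 and O2 at the saddle point? The optimised structures have Se8-O2 measuring 1.66 Å at the product end of the path and Se8-O2 measuring 2.46 Å at the transition state. The forecast of 2.30 Å for Se8-O2 was 0.16 Å too short.

What of the ring bond O2-C1? Its two computed values are O2-C1 measuring 1.38 Å at the reactant end of the path and O2-C1 measuring 1.38 Å at the transition state. The forecast of 1.48 Å for O2-C1 was 0.10 Å too long, which counts as a hit.

The peroxide link shows O2-O7 measuring 1.50 Å at the reactant end of the path and O2-O7 measuring 1.73 Å at the transition state.

How far have the bonds come in electronic terms? The saddle point has Se8-O2 with a bond order of 0.26, O2-O7 with a bond order of 0.67 and O2-C1 with a bond order of 0.93. Beside them stands O7-C1 with a bond order of 1.00. Se8-O2 has covered 22% of the way to its product bond order, and O2-O7 has covered 31% of the way to its product bond order. O2-C1 has covered 1% of the way to its product bond order. Se8-O2 is further along than O2-C1 at the transition state. The three forming and breaking bonds have made 18% of their change in bond order on average at the transition state. The blind forecast that the transition state would be early holds: this is an early transition state.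

The charges on the reacting atoms can be read in pairs. Selenium carries 0.21 e on Se8 at the reactant end of the path and 0.41 e on Se8 at the transition state. The oxygen in transit carries -0.22 e on O2 at the reactant end of the path and -0.33 e on O2 at the transition state. The oxygen that stays on carbon carries -0.21 e on O7 at the reactant end of the path and -0.33 e on O7 at the transition state.

What does it cost to bring the partners into this shape? Here the electronic distortion energy of partner A at B3LYP-D3(BJ)/def2-SVP in the gas phase, 0.9 kcal/mol, is smaller than that of partner B, 10.7 kcal/mol. Against this stands an electronic interaction energy of -17.8 kcal/mol between the two distorted partners at the transition state at B3LYP-D3(BJ)/def2-SVP in the gas phase.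

How much energy does the whole step release, and how high is the climb? Across the step the calculation arrives at a reaction energy of -36.0 kcal/mol between the separate, relaxed molecules of the two sides, in electronic energy with zero-point energy at ωB97M-V/def2-TZVP//B3LYP-D3(BJ)/def2-SVP in the gas phase. On the geometries optimised at B3LYP-D3(BJ)/def2-SVP, the saddle point's and those of the minima on both sides, the barrier in electronic energy with zero-point energy above the separated molecules in the gas phase comes to 2.8 kcal/mol at ωB97X-D/def2-SVP, 5.2 kcal/mol at ωB97X-D/def2-TZVP and 4.4 kcal/mol at ωB97M-V/def2-TZVP. The blind forecast of 6.0 kcal/mol for the barrier in electronic energy with zero-point energy above the separated molecules at ωB97M-V/def2-TZVP//B3LYP-D3(BJ)/def2-SVP in the gas phase was 1.6 kcal/mol too high, which counts as a hit.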